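`[N-:9]=[N+:1]=[O:2].CC(C)/[CH:8]=[CH:4]\C`

Take a ring of five atoms, N9, N1, O2, C4 and C8, and read it off the reaction as drawn: `[N-:9]=[N+:1]=[O:2].CC(C)/[CH:8]=[CH:4]\C>>CC(C)[C@@H:8]1[N:9]=[N:1][O:2][C@@H:4]1C`. In the chain N9, N1, O2, the two ends are a nitrogen and an oxygen. In the alkene, C4 carries the methyl group and C8 carries the isopropyl group. Two bonds form, O2-C4 and N9-C8. C4-C8 drops to a single bond, and so does O2-N1. As drawn, from left to right, this step is a 1,3-dipolar cycloaddition of nitrous oxide to an alkene.

Now, you have one saddle point. Which number do you quote as its barrier, and how far do the other numbers lie from it? Let us fix a starting point. The level is ωB97M-V/def2-TZVP//B3LYP-D3(BJ)/def2-SVP in the gas phase, the energies are given in electronic energy and a barrier is counted from the separated molecules, unless something else is named. On that footing, the calculation puts the climb at a barrier of 28.6 kcal/mol at ωB97M-V/def2-TZVP//B3LYP-D3(BJ)/def2-SVP in the gas phase, in electronic energy, above the separated molecules.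

What happens when you change the kind of energy? Begin with the vibrational zero point, and you have a barrier of 29.7 kcal/mol at ωB97M-V/def2-TZVP//B3LYP-D3(BJ)/def2-SVP in the gas phase, in electronic energy with zero-point energy, above the separated molecules. Enthalpy comes next, with a barrier of 28.8 kcal/mol at ωB97M-V/def2-TZVP//B3LYP-D3(BJ)/def2-SVP in the gas phase, in enthalpy, above the separated molecules. And free energy? Here you meet a barrier of 41.2 kcal/mol at ωB97M-V/def2-TZVP//B3LYP-D3(BJ)/def2-SVP in the gas phase, in free energy (harmonic, 1 atm), above the separated molecules. Treat the low modes differently and you have a barrier of 41.1 kcal/mol at ωB97M-V/def2-TZVP//B3LYP-D3(BJ)/def2-SVP in the gas phase, in free energy (low modes after Grimme, 1 atm), above the separated molecules.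

One more choice remains. For dissolved molecules, the standard state of a free energy is the reference concentration at which each species is counted, a fixed number of moles per litre. Make that choice and you have a barrier of 39.3 kcal/mol at ωB97M-V/def2-TZVP//B3LYP-D3(BJ)/def2-SVP in the gas phase, in free energy (harmonic, 1 M), above the separated molecules. The low-mode treatment then comes to a barrier of 39.3 kcal/mol at ωB97M-V/def2-TZVP//B3LYP-D3(BJ)/def2-SVP in the gas phase, in free energy (low modes after Grimme, 1 M), above the separated molecules.

Now keep the geometries and change the method. Keeping the structures of the saddle point and of the minima on both sides as B3LYP-D3(BJ)/def2-SVP gave them, the barrier in electronic energy above the separated molecules in the gas phase is 23.0 kcal/mol at B3LYP-D3(BJ)/def2-SVP, 27.3 kcal/mol at M06-2X/6-311+G(d,p), 23.8 kcal/mol at PBE0-D3(BJ)/def2-SVP, 27.6 kcal/mol at ωB97X-D/def2-SVP and 28.6 kcal/mol at ωB97M-V/def2-TZVP. How does each method compare with the one that made the geometries? Take them one at a time. Going from B3LYP-D3(BJ)/def2-SVP to M06-2X/6-311+G(d,p)//B3LYP-D3(BJ)/def2-SVP, in electronic energy in the gas phase, raises the barrier, counted from the separated molecules, by 4.3 kcal/mol. Next, going from B3LYP-D3(BJ)/def2-SVP to PBE0-D3(BJ)/def2-SVP//B3LYP-D3(BJ)/def2-SVP, in electronic energy in the gas phase, moves the barrier, counted from the separated molecules, by 0.8 kcal/mol: the two values count as about the same. And going from B3LYP-D3(BJ)/def2-SVP to ωB97X-D/def2-SVP//B3LYP-D3(BJ)/def2-SVP, in electronic energy in the gas phase, raises the barrier, counted from the separated molecules, by 4.6 kcal/mol.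

Last, the surroundings: what does a continuum do to the barrier? Start with one solvent and two models. At B3LYP-D3(BJ)/def2-SVP, in electronic energy, a conductor-like polarizable continuum model of toluene in place of the gas phase moves the barrier, counted from the separated molecules, by 0.1 kcal/mol: the two values count as about the same. Then, at B3LYP-D3(BJ)/def2-SVP, in electronic energy, the SMD (solvation model based on density) continuum model of toluene in place of the gas phase moves the barrier, counted from the separated molecules, by 0.5 kcal/mol: the two values count as about the same. Now the other solvent, again with both models. At B3LYP-D3(BJ)/def2-SVP, in electronic energy, a conductor-like polarizable continuum model of acetonitrile in place of the gas phase moves the barrier, counted from the separated molecules, by 0.0 kcal/mol: the two values count as about the same. And at B3LYP-D3(BJ)/def2-SVP, in electronic energy, the SMD (solvation model based on density) continuum model of acetonitrile in place of the gas phase lowers the barrier, counted from the separated molecules, by 1.2 kcal/mol.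

Where does the step lead? It leads to the ring `CC(C)[C@@H]1N=NO[C@@H]1C`. The step has a reaction energy of -5.5 kcal/mol at B3LYP-D3(BJ)/def2-SVP in the gas phase, in electronic energy, between the minima at the two ends of the path. The calculation also finds a reaction energy of -11.8 kcal/mol at ωB97M-V/def2-TZVP//B3LYP-D3(BJ)/def2-SVP in the gas phase, in electronic energy, between the minima at the two ends of the path.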